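`O=[C:8]=[CH:5]Cl.COC(=O)OC[CH:1]=[O:9]>>COC(=O)OC[C@H:1]1[C@H:5](Cl)[C:8](=O)[O:9]1`

`O=[C:8]=[CH:5]Cl.COC(C[CH:1]=[O:9])OC>>COC(C[C@@H:1]1[C@@H:5](Cl)[C:8](=O)[O:9]1)OC`

The two reactions shown share their class: either one, taken from left to right as drawn, is a [2+2] cycloaddition of a ketene with a carbonyl compound to a beta-lactone.

A single group separates the two reactions: the methoxycarbonyloxy member has a methoxycarbonyloxy group where the dimethoxymethyl member has a dimethoxymethyl group. The left-hand side of each reaction holds two molecules. One is chloroketene, common to both members, in which C5 bears the chlorine and is double-bonded to C8. The other is an aldehyde with the carbonyl carbon C1 and the carbonyl oxygen O9. The right-hand side of each reaction holds one molecule, a beta-lactone with a four-membered ring. The atoms of that ring are C1, C5, C8 and O9. Two bonds are new on the right-hand side, C5-C1 and C8-O9, and they join the two molecules of the left-hand side. C5-C8 drops to a single bond, and C1-O9 drops to a single bond; no pair of atoms bonded on the left-hand side is parted on the right-hand side. In each aldehyde the changed group stands on the methylene carbon bonded to C1, so one carbon lies between the group and the nearest atom whose bonds change. On the right-hand side that methylene carbon links the group to the ring atom C1.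

For both members the reaction energy is taken between the separate, relaxed molecules of the two sides, right-hand side less left-hand side; the same structures, those optimised in the gas phase, are used in both media; the level B3LYP-D3(BJ)/def2-SVP and electronic energy are common to the four reaction energies; which member has the lower, that is the more negative, reaction energy is said only for differences above 1.0 kcal/mol.

Taken in the gas phase, the reaction energy is -39.3 kcal/mol in the methoxycarbonyloxy member's case and -39.8 kcal/mol in the dimethoxymethyl member's: a difference of 0.5 kcal/mol, too close to call.

The methoxycarbonyloxy member has a reaction energy of -38.5 kcal/mol in a conductor-like polarizable continuum model of toluene, the dimethoxymethyl member one of -40.0 kcal/mol: the dimethoxymethyl member is lower in reaction energy by 1.5 kcal/mol.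

The difference, the dimethoxymethyl member's reaction energy less the methoxycarbonyloxy member's, is what a formal exchange would cost or give: the dimethoxymethyl member's reaction forwards together with the methoxycarbonyloxy member's backwards.

The step from the gas phase to the conductor-like model of toluene changes the reaction energy of the methoxycarbonyloxy member by +0.8 kcal/mol and that of the dimethoxymethyl member by -0.2 kcal/mol; that takes the difference from -0.5 kcal/mol to -1.5 kcal/mol: a change of 1.0 kcal/mol.

For this class the count runs over 461 pairs, which draw on 357 reactions: signs aside, the median is 0.2 kcal/mol for a reaction energy's shift and 0.2 kcal/mol for a difference's change, and 0.4 kcal/mol bounds the change in eight pairs out of ten; of 393 pairs with a lower member in the gas phase, that member is still the lower in the conductor-like model of toluene in 387, the other one in none, and the call is too close in 6; this pair was itself counted.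

If the pair is a new one of this class, no correction is applied: the difference in the gas phase is taken over in the conductor-like model of toluene, and eight times out of ten that misses by 0.4 kcal/mol or less; the ranking is kept in 387 of 393 ranked pairs; here the difference is no steadier than a single reaction energy, whose median shift is 0.2 kcal/mol against 0.2 kcal/mol; what is measured is the change of medium, not the error of the continuum model.

In this pair the difference changes by 1.0 kcal/mol, outside the rule's 0.4 kcal/mol; no ranking can be given in the gas phase; in the conductor-like model of toluene the dimethoxymethyl member is the lower.

How often such an estimate holds was counted on some computed cases of the class; for further cases it may hold less often.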